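How high is the barrier of the step `CC[C:5]#[N+:8][CH2-:7].C[C:4]#[C:2]C(F)F>>CC[C:5]1=[N:8][CH2:7][C:2](C(F)F)=[C:4]1C`, and how far does that number differ from one level of theory to another?

On the left, C5 carries an ethyl group and is triply bonded to N8, which bears the positive charge. N8 also holds C7, a methylene end with the negative charge. In the other partner, C4 carries a methyl group and C2 a difluoromethyl group, and a triple bond joins these two carbons. On the right, C5-C4 and C7-C2 form. The atoms C5, N8, C7, C2 and C4 now make up a five-membered ring, with one double bond between C4 and C2 and another between C5 and N8. The ethyl group stays on C5, the methyl group on C4 and the difluoromethyl group on C2.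

The step drawn here, read from left to right, is a 1,3-dipolar cycloaddition of a nitrile ylide to an alkyne.

The saddle point and the minima on both sides were optimised at B3LYP-D3(BJ)/def2-SVP, and every other level is a single point on those geometries. How high is the saddle point at the geometry's own level, what does the dispersion term contribute, and what do the other levels give?

Unless something else is named, barriers are counted from the complex of the two partners and given in electronic energy, in the gas phase, at B3LYP-D3(BJ)/def2-SVP. In the calculation, the geometry's own level has a barrier of 9.3 kcal/mol above the complex of the two partners, in electronic energy at B3LYP-D3(BJ)/def2-SVP in the gas phase. For the whole step, this level has a reaction energy that comes to -88.5 kcal/mol between the minima at the two ends of the path, in electronic energy at B3LYP-D3(BJ)/def2-SVP in the gas phase.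

Next comes B3LYP/def2-SVP, which keeps the basis set and leaves out the dispersion term. Single points there yield a barrier of 11.8 kcal/mol above the complex of the two partners, in electronic energy at B3LYP/def2-SVP//B3LYP-D3(BJ)/def2-SVP in the gas phase. The whole step comes out with a reaction energy that comes to -84.7 kcal/mol between the minima at the two ends of the path, in electronic energy at B3LYP/def2-SVP//B3LYP-D3(BJ)/def2-SVP in the gas phase. What is the contribution of the dispersion term to the barrier? At B3LYP-D3(BJ)/def2-SVP, in electronic energy, the D3(BJ) dispersion term lowers the barrier, counted from the complex of the two partners, by 2.5 kcal/mol.

The remaining level is M06-2X/6-31G(d), with a different functional and a different basis set. Its single points yield a barrier of 9.1 kcal/mol above the complex of the two partners, in electronic energy at M06-2X/6-31G(d)//B3LYP-D3(BJ)/def2-SVP in the gas phase. For the whole step, the calculation has a reaction energy that comes to -95.8 kcal/mol between the minima at the two ends of the path, in electronic energy at M06-2X/6-31G(d)//B3LYP-D3(BJ)/def2-SVP in the gas phase. How does this barrier stand against that of the geometry's own level? From B3LYP-D3(BJ)/def2-SVP to M06-2X/6-31G(d)//B3LYP-D3(BJ)/def2-SVP the barrier, counted from the complex of the two partners, moves by 0.2 kcal/mol: the two values count as about the same; both barriers are in electronic energy in the gas phase.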